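Look at the bonds to be made and broken in `N#CC[N:6]=[N+:5]=[N-:3].N#CC[CH:1]=[CH2:8]>>N#CC[N:6]1[N:5]=[N:3][CH2:8][C@H:1]1CC#N`. Which bonds are new? Compare the two sides and you find that N6-C1 forms and N3-C8 forms. Those are the two new bonds. What breaks outright? Nothing: every atom on the left stands again on the right. What the drawing does show is this: N6-N5 drops to a single bond and C1-C8 drops to a single bond. Between N5 and N3 you see a double bond on the left and a double bond on the right.

Now meet the partners. The azide `N#CC[N:6]=[N+:5]=[N-:3]` is a chain of three nitrogens: N6 carries the cyanomethyl group, N5 in the middle bears the formal plus charge, and N3 at the end bears the formal minus charge. The alkene `[CH2:8]=[CH:1]CC#N` has C1, which carries a hydrogen and a cyanomethyl group, joined to C8, the methylene end.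

Which end goes to which? Follow the labels. The nitrogen with the substituent, N6, joins the carbon with the substituent, C1, and the bare end N3 joins the methylene end C8. You can see the result in `N#CC[C@@H:1]1[CH2:8][N:3]=[N:5][N:6]1CC#N`, where the two cyanomethyl groups stand on neighbouring ring atoms. How large is the drawn ring? Walk round it: N6, N5, N3, C8, C1 and back to N6, which makes five atoms, a triazoline. And the formal charges? The plus and the minus of the azide are gone, and the product as drawn bears none. C1 now carries four different groups: a hydrogen, N6, C8 and the cyanomethyl arm. Neither cyano group changes any bond. At the transition state the reacting atoms form a ring of five atoms. How high is the pass to that saddle point?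

Energies are electronic, at B3LYP-D3(BJ)/def2-SVP; the barrier is counted from the complex of the two partners; each number in a solvent rests on single points at the gas-phase geometries and is set against the gas phase; 0.5 kcal/mol or less counts as about the same. For this step the calculation gives a barrier of 18.1 kcal/mol in the gas phase. Acetonitrile lowers the barrier by 0.6 kcal/mol in the conductor-like model and lowers it by 1.3 kcal/mol in SMD. Toluene lowers the barrier by 0.3 kcal/mol in the conductor-like model and lowers it by 1.0 kcal/mol in SMD: the first counts as about the same as in the gas phase. Acetonitrile and toluene leave the barrier about where the other does, 0.3 kcal/mol apart, both in the conductor-like model. By charge is meant the IAO charge. The labelled atoms are N6, N5 and N3 of the azide and C1 and C8 of the alkene, and at them N6-C1 and N3-C8 form, and N6-N5 and C1-C8 each drop to a single bond. Signs aside, the labelled atoms bear 0.26 e less charge at the transition state than at the reactant end of the path. In every 100 steps computed alike whose labelled atoms bear over 0.10 e less charge, signs aside, at the transition state, acetonitrile in the conductor-like model lowers the barrier in 31, raises it in 33 and leaves it about the same in 36: this step belongs to the 31 with the lower barrier; in SMD acetonitrile lowers this step's barrier.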